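`COc1ccccc1[C:6](=O)[O:2]/[CH:1]=[N:3]/C`

Notes for later me, starting from the reacting atoms as drawn. C1 carries one hydrogen, a double bond to N3 and a single bond to O2. N3 carries a methyl group. O2 links C1 to C6, a carbonyl carbon attached directly to a benzene ring, and the ring carbon next to that attachment bears a methoxy group.

The reaction as drawn: `COc1ccccc1[C:6](=O)[O:2]/[CH:1]=[N:3]/C>>COc1ccccc1[C:6](=O)[N:3](C)[CH:1]=[O:2]`. The step drawn here, read from left to right, is a Mumm rearrangement.

The left-hand molecule, `C/[N:3]=[CH:1]/[O:2][C:6](=O)c1ccccc1OC`, is an acyl isoimide, with the ortho-methoxybenzoyl group on oxygen. The right-hand molecule, `COc1ccccc1[C:6](=O)[N:3](C)[CH:1]=[O:2]`, is an imide, with that aroyl group on nitrogen beside a formyl group and the methyl group. On the product side N3-C6 is the new bond and O2-C6 is gone: C6 passes from O2 to N3. C1-O2 rises to a double bond, and C1-N3 drops to a single bond. C1 is the formyl carbon of the product, with O2 as its carbonyl oxygen. N3 is bonded to three carbons: C1, C6 and the methyl carbon. C6 is now the carbonyl carbon between the ring and N3.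

The comparison is of electronic energies in the gas phase; only the level of the energy changes: the geometries are those of B3LYP-D3(BJ)/def2-SVP; each reaction energy is taken between the reactant and the product, each at its lowest located minimum. At B3LYP-D3(BJ)/def2-SVP this step's reaction energy is -20.3 kcal/mol; at B3LYP-D3(BJ)/def2-TZVP it is -19.0 kcal/mol; the shift is +1.3 kcal/mol. Over 147 counted steps of this class, the median shift is +2.1 kcal/mol and eight of ten fall between +1.2 kcal/mol and +2.8 kcal/mol; among those counted, this step lies inside that span. For a further step of this class, add 2.1 kcal/mol to its reaction energy at B3LYP-D3(BJ)/def2-SVP to estimate the one at B3LYP-D3(BJ)/def2-TZVP; the margin is 0.9 kcal/mol (how far the span above reaches from its median); the margin is on the shift between the two levels alone, not on how accurate either level is. This step by the rule: -20.3 kcal/mol plus 2.1 kcal/mol comes to -18.2 kcal/mol; the value computed at B3LYP-D3(BJ)/def2-TZVP is -19.0 kcal/mol, a gap of 0.8 kcal/mol, inside the margin.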